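Here is the step I am looking at, `c1ccc([CH:6]=[N+:2]=[N-:1])cc1.CS[CH:9]=[CH2:3]>>CS[C@H:9]1[C@H:6](c2ccccc2)[N:2]=[N:1][CH2:3]1`: what changes in it, what is its barrier, and what do I allow for on a next step of its kind?

Two bonds have to be made, C6-C9 and N1-C3, and no bond has to be broken outright. The step drawn here, read from left to right, is a 1,3-dipolar cycloaddition of a diazo compound to an alkene. Take the two molecules in turn. The one on the left is phenyldiazomethane: C6 carries a phenyl ring and one hydrogen, and it is joined by a double bond to N2, which carries the formal positive charge. N2 is joined by a double bond to the terminal N1, which carries the formal negative charge. The partner is methyl vinyl sulfide: C9 carries the sulfur of the methylthio group and one hydrogen, and it is joined by a double bond to C3, a methylene end. Now pair the ends: C6 meets C9, and N1 meets C3. The C6-N2 bond drops to a single bond, and the C9-C3 bond drops to a single bond. Between the two nitrogens the drawing has a double bond on both sides, and the two formal charges are gone from the product. New in the product is a five-membered ring of C6, C9, C3, N1 and N2. In it C6 bears the phenyl ring and its hydrogen, C9 bears the methylthio group and its hydrogen, and C3 is a ring methylene.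

The geometries come from B3LYP-D3(BJ)/def2-SVP; the barriers, electronic energies in the gas phase, count from the separated molecules. +2.7 kcal/mol: by so much this step's barrier moves from B3LYP-D3(BJ)/def2-SVP, 14.8 kcal/mol, to B3LYP-D3(BJ)/def2-TZVP, 17.5 kcal/mol. Eight of ten of the 633 steps of its class computed alike show a move between +2.1 kcal/mol and +4.3 kcal/mol, with a median of +2.9 kcal/mol: this step lies inside that span. Add the class's median to a barrier at B3LYP-D3(BJ)/def2-SVP: in eight of ten or more of these steps the sum lay within 1.4 kcal/mol of the barrier at B3LYP-D3(BJ)/def2-TZVP; on a next step of the class allow for as much. This step's own sum, 17.7 kcal/mol, misses its barrier at B3LYP-D3(BJ)/def2-TZVP by 0.2 kcal/mol: within the allowance.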